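`COc1cc(OC)c2c(C)c(/[CH:8]=[N:11]\c3ccc(F)cc3)oc2c1Br.O=[C:4]([C@@H]1CCC[N:5]1[C:1]1=[CH:10]CCCC1)[OH:9]`

Student: How high is the barrier of this step?

Tutor: Begin with the bonds C8-C10, N11-H9 and H9-O9, in this reaction as drawn: `COc1cc(OC)c2c(C)c(/[CH:8]=[N:11]\c3ccc(F)cc3)oc2c1Br.O=[C:4]([C@@H]1CCC[N:5]1[C:1]1=[CH:10]CCCC1)[OH:9]>>COc1cc(OC)c2c(C)c([C@H:8]([NH:11]c3ccc(F)cc3)[C@@H:10]3CCCC/[C:1]3=[N+:5]3/CCC[C@H]3[C:4](=O)[O-:9])oc2c1Br`. C8-C10 forms, N11-H9 forms, and H9-O9 breaks.

Read left to right, the step is an addition of a proline enamine to an imine.

In the substrate, C8 and N11 share a double bond. In the cyclohexanone proline enamine, C1 and C10 share a double bond, and H9 is bonded to O9. In the product, C8-N11 has dropped to a single bond, C1-C10 has dropped to a single bond, and N5-C1 has risen to a double bond. The product bears a positive formal charge on N5 and a negative one on O9.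

Now your question splits in two. Which kind of energy do we quote for this one saddle point? And from what zero do we count it?

We need a convention for the numbers: numbers mean electronic energy, gas phase, with barriers from the separated molecules, save where noted. The source of geometries and energies is the neural network potential OrbMol v2.

On that footing, the saddle point has a barrier of 3.7 kcal/mol, in electronic energy, above the separated molecules. Only one starting conformer was followed.

Next, take the kind of energy. The treatment of low modes after Grimme gives each vibration an entropy between that of a harmonic oscillator and that of a free rotor, closer to the rotor the softer the vibration, while zero-point energy and enthalpy stay harmonic. Free energy (298 K, 1 atm, low modes after Grimme) in place of electronic energy raises the barrier, counted from the separated molecules, by 15.7 kcal/mol. Most of that rise is the price of joining two freely moving molecules into one. The same saddle point carries a barrier of 19.4 kcal/mol, in free energy, above the separated molecules.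

Now take the zero. With two partners, the count can begin at the separated molecules or at the two molecules bound to each other as one minimum. Counted from the complex of the two partners the barrier in electronic energy is 13.4 kcal/mol higher than counted from the separated molecules. The saddle point then has a barrier of 17.1 kcal/mol, in electronic energy, above the complex of the two partners. Its free-energy counterpart is a barrier of 18.0 kcal/mol, in free energy, above the complex of the two partners.

Last, look at the product side. The step has a reaction energy of -2.9 kcal/mol, in electronic energy, between the minima at the two ends of the path (a count from the complex of the reactants, not from the separated molecules). The potential was fitted to reproduce ωB97M-V/def2-TZVPD. To match DFT on steps of this kind, the energy of the saddle point was lowered by three tenths of a kcal/mol.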